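`c1(c(C)cccc1)-c1c2[nH][c:4]([n:2](-[c:6]3[c:10]([CH3:3])ccc[c:1]3[CH3:5])[c:7]2[n:8]cn1)=[S:9]`

A six-membered ring holding two nitrogens shares one edge with a five-membered ring that also holds two nitrogens, and a benzene ring is joined by a single bond to N2 of the five-membered ring. A second benzene ring, bearing one methyl group, hangs from the six-membered ring.

`c1(c(C)cccc1)-c1c2[nH][c:4]([n:2](-[c:6]3[c:10]([CH3:3])ccc[c:1]3[CH3:5])[c:7]2[n:8]cn1)=[S:9]`

The moving part is the N2-C6 bond. N2 lies between C4 and C7 in the five-membered ring, and C6 lies between C1 and C10 in the benzene ring. The step is the passage of two joined aromatic rings through a common plane. Next to the axis, C7 belongs to a fused ring, C4 bears a sulfur substituent, C1 bears a methyl group and C10 bears a methyl group. Coordinates and energies were produced by the neural network potential OrbMol v2.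

The forecast placed the dimethylphenyl ring almost at right angles to the fused core at the start, leaving both methyl groups clear of the sulfur and of the edge of the six-membered ring. Weak overlap across N2-C6 could not compete with that preference, and the symmetric substitution suggested only a small lean away from the sulfur. In the flat form, the forecaster saw the methyl group on C1 pressing into S9 as the worst contact, while the methyl group on C10 had to pass C7 and the fused ring edge in a milder encounter. Splayed outer angles of the five-membered ring, bending of the axis, slight pyramidalisation and tilting of the thione were judged to offer some relief. Even so, two simultaneous contacts, one with a large sulfur, looked severe, and the second methyl group was taken to add substantially to what a singly substituted analogue needed. The distant tolyl group was set aside as almost irrelevant. The forecast therefore settled on a high barrier and a start very near right angles.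

In the flat form C7 lines up with C10, and C4 with C1. The twist of one ring against the other reads 8° at the transition state, against about 90° in the form it leaves and about 90° in the form it reaches. The dihedral angle C7-N2-C6-C1 is 170° in the transition structure. The potential approximates ωB97M-V in def2-TZVPD. In the drawing, N8 is the ring nitrogen bonded to C7, H3 sits on the methyl group at C10, and H5 sits on the methyl group at C1. Where C7 passes C10, the nearest approach is N8···H3 at 2.41 Å, and where C4 passes C1, S9···H5 closes to 2.68 Å in the transition state. N2-C6 comes to 1.44 Å at the saddle point, against 1.43 Å in the form it leaves and 1.43 Å in the form it reaches, and the angle C4-N2-C6 passes from 125° through 129° at the saddle point to 125°. The zero is the starting form, with gas-phase electronic energy. The passage meets a 44.9 kcal/mol barrier. The path was followed from one starting conformer. End minus start is 0.0 kcal/mol, too little to call one the lower. For the barrier the guess stood at 36.0 kcal/mol, 8.9 kcal/mol too low. The guess for the twist at the start, 87°, lay about 3° too narrow. One ring is symmetric about the axis in the drawing, so a turn in the opposite sense brings equivalent atoms together; it was not computed.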